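The forecaster could see the drawn structures, the list of bonds that change and the setting of the calculation; it could see no energy, no length and no bond order. The reactant is `[H]/N=C/C(=C)C(C)(N)CC`, with labels `[H]/[N:5]=[CH:2]/[C:9](=C)[C:6](C)(CC)[NH2:4]`. It holds an imine group, N5 doubly bonded to C2, and C2 is bonded to C9, which carries a terminal methylene group. C9 is bonded in turn to C6, a carbon that bears a methyl group, an ethyl group and the amino nitrogen N4. H4 is one of the hydrogens on N4. The products are the ketimine `[H]/[N:4]=[C:6](\C)CC` and the aminoallene `C=[C:9]=[CH:2][NH2:5]`. Between the two drawings N5-H4 forms, N4-H4 breaks and C6-C9 breaks. C6-N4 rises to a double bond, C2-C9 rises to a double bond, and N5-C2 drops to a single bond. The reacting atoms H4, N4, C6, C9, C2 and N5 form a ring of six atoms at the transition state.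

On the barrier, the forecaster reasoned that three features should keep it down. It thought that N5 would accept the hydrogen readily. It reasoned that the lone pair on N4 would push the carbon-carbon bond out. It argued that the substituents on C6 would support a developing iminium-like character and would weaken the bond to be broken. Against this, the forecaster reasoned that C9 would have to rehybridise toward a linear centre inside the ring, which it judged to be awkward. The forecaster thought of related cleavages of unsaturated alcohols and amines as a guide, and it assumed that an amine hydrogen would transfer less readily than a hydroxyl one. Its barrier was expected to lie in the upper part of the range it assigned to those relatives.

On the geometry, the forecaster assumed that giving up a conjugated system and a carbon-carbon bond for a cumulene would cost energy, so it expected a transition state that resembles the products. The forecaster reasoned that transfer between two nitrogens would be easy with a basic acceptor, so that H4 should stand closer to N5 than to N4. It expected the bond from C6 to C9 to be stretched beyond an ordinary single bond. With both changes judged to be advanced, the forecaster concluded that the transition state would be late.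

The RGD1 data set reports no path followed from this saddle point at a DFT level; it assigned the saddle point to this reaction with a trained classifier. The saddle point and the energies are the set's: electronic energies at B3LYP-D3/TZVP in the gas phase, each side as the set optimised it, each molecule on its own. Ours, at B3LYP-D3(BJ)/def2-SVP on the set's geometries, are the bond orders (Wiberg, IAO basis) and the IAO charges.

The hydrogen transfer is taken up at the bond that H4 leaves. The optimised saddle point has N4-H4 at 1.18 Å at the transition state; the forecast of 1.40 Å for N4-H4 is 0.22 Å longer than the calculated value. On the two nitrogen-hydrogen distances, N5-H4 at the transition state, 1.40 Å, is longer than N4-H4, 1.18 Å. The forecast that H4 would stand closer to N5 than to N4 does not hold. The carbon-carbon cleavage is the next item, and here the calculation finds C6-C9 at 2.48 Å at the transition state. For this bond, the forecast of 2.15 Å for C6-C9 is 0.33 Å shorter than the calculated value.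

The bond orders describe the same picture. The saddle point carries an N4-H4 bond order of 0.56 and an N5-H4 bond order of 0.35, and the bond order of C6-C9 at the transition state, 0.24, is smaller than that of N4-H4, 0.56. The three bonds that only change their order show a C6-N4 bond order of 1.51 at the transition state, a C2-C9 bond order of 1.49 and an N5-C2 bond order of 1.45. Expressed as shares of the change between reactant and products, C6-C9 has made 75% of its change in bond order, while N4-H4 has made 36% of its change in bond order. For the bond to the accepting nitrogen, N5-H4 has made 34% of its change in bond order. At the transition state, C6-C9 is further along than N4-H4, and at the transition state, N4-H4 and N5-H4 are about equally far along. The spread among the changing bonds is summarised by a synchronicity of 0.73 at the transition state. The three forming and breaking bonds have made 49% of their change in bond order on average at the transition state. Regarding the position of the saddle point, the blind forecast that the transition state would be late does not hold: this is a central transition state.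

The energies remain. Forming the two products from the reactant comes with a 29.1 kcal/mol reaction energy. The way back has a 21.2 kcal/mol reverse barrier above the separate products. In the forward direction the computed saddle point stands at a barrier of 50.3 kcal/mol above the reactant, and the blind forecast of 42.0 kcal/mol for the barrier lies 8.3 kcal/mol under the calculated value.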